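For the step `CC(C)C/[CH:1]=[CH:7]/[CH2:4][B:9](C)C>>CC(C)C[C@@H:1]([B:9](C)C)[CH:7]=[CH2:4]`, which bonds change between which atoms, and what barrier does the calculation give for it?

Boron, B9, carries two methyl groups and the methylene carbon C4, three carbon atoms in all, and neither side of the reaction bears a formal charge. C4 is bonded to C7, and C7 is joined by a double bond to C1, drawn trans, so C4 and the isobutyl group on C1 stand on opposite sides of that double bond. C7 and C1 each carry one hydrogen, C4 carries two, and the isobutyl group is attached to C1 through its own methylene carbon, with its two methyl groups on the next carbon along.

The step drawn here, read from left to right, is a 1,3-borotropic shift of an allylboron compound.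

The three carbons C4, C7 and C1 form the allyl unit of the reactant, and B9 stands on one end of it, at C4. B9-C1 forms and B9-C4 breaks, so boron passes to the other end of the unit, the end that carries the isobutyl group. In the same step C4-C7 rises to a double bond and C7-C1 drops to a single bond. No hydrogen changes its carbon, both methyl groups stay on B9, and the isobutyl group stays on C1. In the product C4 is a terminal methylene carbon, and C1 bears a hydrogen, the isobutyl group, the dimethylboryl group and the vinyl group, four different groups on one carbon: a stereocentre, drawn with one configuration.

Counted from the reactant at its lowest located minimum: electronic energies, gas phase, geometries from B3LYP-D3(BJ)/def2-SVP throughout.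

The barrier of this step: 15.2 kcal/mol at B3LYP-D3(BJ)/def2-SVP; 17.0 kcal/mol at B3LYP-D3(BJ)/def2-TZVP; the move, +1.8 kcal/mol.

Eight of ten of the 87 steps of its class computed alike show a move between +1.6 kcal/mol and +2.8 kcal/mol, with a median of +2.2 kcal/mol: this step lies inside that span.

Add the class's median to a barrier at B3LYP-D3(BJ)/def2-SVP: in eight of ten or more of these steps the sum lay within 0.6 kcal/mol of the barrier at B3LYP-D3(BJ)/def2-TZVP; on a next step of the class allow for as much.

On this step itself 15.2 kcal/mol with the median added gives 17.4 kcal/mol, 0.4 kcal/mol from the 17.0 kcal/mol at B3LYP-D3(BJ)/def2-TZVP: within that allowance; without the median added the miss is 1.8 kcal/mol; this step is itself among the 87 steps counted.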